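Which bonds have to be made and broken in this step: `FC(F)(F)c1cccc(-c2cnc[c:4]([N:5]=[N+:6]=[N-:3])[n:8]2)c1>>FC(F)(F)c1cccc(-c2cnc[c:4]3[n:5][n:6][n:3][n:8]23)c1`? The step drawn here, read from left to right, is an azide-tetrazole ring closure. N8-N3 is the one bond that forms, and the drawing shows no bond that breaks.

What does the reactant look like around these atoms? Its core is a pyrazine ring: six members, with N8, a second nitrogen opposite it, and four carbons. C4 stands next to N8 in this ring and carries the azide group, a chain of three nitrogens. N5 is bonded to C4, N6 stands in the middle, and N3 is the free end. N6 bears the formal positive charge and N3 the formal negative charge.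

What stands on the far side of N8? Its other neighbour in the ring is a carbon that carries a phenyl ring, and a trifluoromethyl group sits on that phenyl ring in the meta position to the bond between the two rings. N8 has two bonds in the reactant, both within the pyrazine ring.

What is new in the product? A five-membered ring of C4, N5, N6, N3 and N8 has closed, with four nitrogens and one carbon, and it is fused to the six-membered ring through C4 and N8. N8 now bears three bonds and N3 has N6 and N8 as neighbours. The formal charges of the azide are gone, and C4-N5, a single bond in the reactant, gains double-bond character.

Electronic energies in the gas phase, barriers from the reactant at its lowest located minimum; both levels on geometries from B3LYP-D3(BJ)/def2-SVP. 24.2 kcal/mol at M06-2X/def2-TZVP, 20.9 kcal/mol at ωB97M-V/def2-TZVP: this step's barrier moves by -3.3 kcal/mol between the two. In its class 430 steps are computed alike, median move -3.4 kcal/mol; the middle eight tenths reach from -3.6 kcal/mol to -2.9 kcal/mol: this step lies inside that span. Take the barrier at M06-2X/def2-TZVP of a next step computed alike and add the median of its class; the barrier at ωB97M-V/def2-TZVP should lie within 0.5 kcal/mol of that: it held in eight of ten or more of these steps. If nothing is added, this step's barrier at M06-2X/def2-TZVP is 3.3 kcal/mol off the one at ωB97M-V/def2-TZVP; the class's median added gives a sum of 20.8 kcal/mol, 0.1 kcal/mol away: within the allowance. The 430 steps counted do not include this step.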